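What could a forecaster see here, and what could it not? It had a drawing of one step and the list of bonds that change: `C=[CH:5][CH:8]=[C:4]=O>>C=[C:5]=[CH:8][CH:4]=O`. It had no energy and no distance. Reading the drawing takes no calculation. H5 sits on C5, the carbon next to the methylene end. C8 joins C5 to C4, and C4 carries the oxygen. H5 therefore has to travel from C5 to C4 across C8. The C5-H5 bond breaks and the C4-H5 bond forms, while C8-C5 rises to a double bond and C8-C4 drops to a single bond. The ketene end becomes an aldehyde, and C5 becomes the central carbon of an allene. At the transition state the reacting atoms form a ring of four atoms: C4, C8, C5 and H5. The drawing is silent on the rest: how high the saddle point stands, how long the two bonds to H5 are there, and how far the change has come.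

The forecaster reasoned that a hydrogen shift through such a ring would be orbitally unfavourable. It reasoned that two features should soften the case compared with a bare hydrocarbon. The forecaster argued that the central ketene carbon C4 would accept hydride-like character readily, and that the carbonyl could absorb negative charge. C5 should tolerate its change of hybridization on the way to the central allene carbon. The forecaster concluded that a conjugated ketene would be traded for a conjugated aldehyde with an allene, and that the two ends should lie close in energy. It reasoned that the transition state should then be central. The forecaster pictured H5 roughly equidistant from C4 and C5, and it expected the hydrogen to stand slightly closer to C4 because the ketene carbon should be the stronger acceptor. The barrier was expected to weigh the unfavourable ring against the two softening features.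

Each of those claims needs a number behind it, and the height comes before the rest. What follows is electronic energy at ωB97M-V/def2-TZVP on geometries from B3LYP-D3(BJ)/def2-SVP in the gas phase wherever nothing else is named, with each barrier counted from the minimum at the reactant end of the path. How high is the saddle point? Three levels can be asked, and the barrier in electronic energy above the minimum at the reactant end of the path in the gas phase, always with the saddle point and the minima on both sides as optimised at B3LYP-D3(BJ)/def2-SVP, comes to 67.0 kcal/mol at B3LYP-D3(BJ)/def2-SVP, 71.6 kcal/mol at M06-2X/def2-TZVP and 70.4 kcal/mol at ωB97M-V/def2-TZVP. The blind forecast of 55.0 kcal/mol for the barrier in electronic energy above the minimum at the reactant end of the path at ωB97M-V/def2-TZVP//B3LYP-D3(BJ)/def2-SVP in the gas phase lies 15.4 kcal/mol under the calculated value.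

What separates the two ends of the path? Here the calculation has a reaction energy in electronic energy between the minima at the two ends of the path at ωB97M-V/def2-TZVP//B3LYP-D3(BJ)/def2-SVP in the gas phase that comes to 11.6 kcal/mol. At this level the step is more uphill than the forecaster expected when it put the two ends close in energy. Do the bonds change in one movement or in several? Along the path the bonds change in one stage.

The next thing to pin down is where H5 stands at the saddle point, and that needs a starting distance. The reactant has a C5-H5 distance of 1.10 Å at the reactant end of the path. The optimised saddle point has a C5-H5 distance of 1.48 Å at the transition state. The forecast of 1.45 Å for C5-H5 is 0.03 Å shorter than the calculated value and counts as a hit.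

The carbon that receives the hydrogen needs the same two figures, this time with the product as the reference. The path ends with a C4-H5 distance of 1.12 Å at the product end of the path. Back at the saddle point stands a C4-H5 distance of 1.41 Å at the transition state. The forecast of 1.40 Å for C4-H5 is 0.01 Å shorter than the calculated value and counts as a hit.

Distances alone leave open how the electrons have moved, so two further measures have to be defined. By bond order is meant the Wiberg bond order in the IAO basis, by charge the IAO charge, at B3LYP-D3(BJ)/def2-SVP. What does the hydrogen itself carry on its way? The path has a charge of 0.14 e on H5 at the reactant end of the path and a charge of 0.06 e on H5 at the transition state. The carbon it leaves shows a charge of -0.11 e on C5 at the reactant end of the path and a charge of 0.09 e on C5 at the transition state. The carbon it reaches shows a charge of 0.44 e on C4 at the reactant end of the path and a charge of 0.33 e on C4 at the transition state.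

How far have the bonds come at the top of the climb? The two bonds to the hydrogen stand at a bond order of 0.44 for C4-H5 and a bond order of 0.40 for C5-H5. Along the carbon chain the same structure has a bond order of 1.46 for C8-C5 and a bond order of 1.31 for C8-C4. Those values become comparable once they are set against the two ends of the path. C4-H5 stands at 49% of its change in bond order, and C5-H5 stands at 58% of its change in bond order. The two forming and breaking bonds have made 54% of their change in bond order on average. The blind forecast that the transition state would be central holds: the transition state is central.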